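The forecaster had before it only the drawn structures, the list of bonds that change, and the level and medium of the calculation to come; no length, bond order or energy was available to it. The reactant is `NCC(=O)CCCO`, written with labels as `NC[C:7](=O)[CH2:2][CH2:6][CH2:9]O`. In it the carbonyl carbon C7 carries an aminomethyl group on one side and, on the other side, a chain of three methylene groups, C2, C6 and C9, the end of which bears a hydroxyl group. The products are `NC[C:7](=O)[CH2:9]O` and `[CH2:2]=[CH2:6]`. Reading one side against the other, C2-C7 breaks, C9-C6 breaks, and C9-C7 forms. The two middle carbons of the chain leave as a separate molecule, in which C2-C6 rises to a double bond. The four reacting atoms C7, C2, C6 and C9 make up a ring of four atoms at the transition state.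

From these structures the forecaster reasoned that a thermal four-centre shift of a saturated carbon would be an orbitally awkward process. It expected an open arrangement with odd-electron character at the saddle point. The forecaster thought that the carbonyl group on C7 and the hydroxyl group on C9 would each give some help, and it judged the nitrogen of the aminomethyl group too remote to count. The forecaster concluded that the barrier should lie below the cost of outright carbon-carbon homolysis yet above that of an ordinary pericyclic step. On geometry, the forecaster assumed that the two old bonds would have to be largely severed before the new one could take over. It therefore expected both breaking bonds to be stretched to roughly the same distance. The forecaster inferred that breaking and making would be about equally advanced, so that the transition state should sit centrally along the path.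

The calculated geometry can be taken bond by bond, beginning with the link between the hydroxyl-bearing carbon and the chain. The optimised structures have C9-C6 at 1.54 Å at the reactant end of the path and C9-C6 at 2.35 Å at the transition state. On this distance, the forecast of 2.15 Å for C9-C6 was 0.20 Å too short. The bond at the carbonyl carbon is the next to consider, and the calculation finds C2-C7 at 1.51 Å at the reactant end of the path and C2-C7 at 1.75 Å at the transition state. The forecast of 2.20 Å for C2-C7 was 0.45 Å too long. Set side by side, C9-C6 at the transition state, 2.35 Å, is longer than C2-C7, 1.75 Å. The forming bond appears as C9-C7 at 1.94 Å at the transition state, against C9-C7 at 1.53 Å at the product end of the path.

How far each bond has come is a matter of bond orders; by bond order is meant the Wiberg bond order in the IAO basis, by charge the IAO charge, at B3LYP-D3(BJ)/def2-SVP. By that count, C9-C6 has covered 79% of the way to its product bond order at the transition state, while C2-C7 has covered 39% of the way to its product bond order. For the new bond, C9-C7 has covered 55% of the way to its product bond order. The future alkene shows C2-C6 with a bond order of 1.26. As for the sequence, along the path C9-C6 changes before C2-C7, and the path runs in one stage. Over the set, on average the three forming and breaking bonds stand at 58% of their change in bond order at the transition state. Regarding the place of the saddle point, the blind forecast that the transition state would be central holds: the transition state is central.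

The energies remain, and a convention is needed for them: the level is ωB97M-V/def2-TZVP//B3LYP-D3(BJ)/def2-SVP in the gas phase and the energies are given in electronic energy, unless something else is named; a barrier is counted from the minimum at the reactant end of the path. The fragmentation comes with a reaction energy of 24.9 kcal/mol in electronic energy between the minima at the two ends of the path at ωB97M-V/def2-TZVP//B3LYP-D3(BJ)/def2-SVP in the gas phase. The saddle point corresponds to a barrier in electronic energy above the minimum at the reactant end of the path at ωB97M-V/def2-TZVP//B3LYP-D3(BJ)/def2-SVP in the gas phase that comes to 93.9 kcal/mol. Against that figure, the blind forecast of 72.0 kcal/mol for the barrier in electronic energy above the minimum at the reactant end of the path at ωB97M-V/def2-TZVP//B3LYP-D3(BJ)/def2-SVP in the gas phase was 21.9 kcal/mol too low.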